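`CC1=CC(=O)[C@@]2(O[C@H]2[C:2](CC(C)C)=[O:9])C(=O)[NH:6]1.[IrH+:1]<-1<-2<-3<-4<-5([N:5](CC[NH2:3]5)S(=O)(C)=[O:7])<-[cH-]5[cH]4[cH]1[cH]3[cH]25`

Start with the organic partner and find where it is bound: ketone carbon C2 carries O9, an isobutyl group and an epoxide ring, and that epoxide shares a carbon with a six-membered lactam ring. All of this stands apart from the metal, as a separate molecule in the drawing, and you can see it here: `CC1=CC(=O)[C@@]2(O[C@H]2[C:2](CC(C)C)=[O:9])C(=O)[NH:6]1.[IrH+:1]<-1<-2<-3<-4<-5([N:5](CC[NH2:3]5)S(=O)(C)=[O:7])<-[cH-]5[cH]4[cH]1[cH]3[cH]25>>CC1=CC(=O)[C@@]2(O[C@H]2[C@@H:2](CC(C)C)[OH:9])C(=O)[NH:6]1.[Ir+:1]<-1<-2<-3<-45(<-[cH]6[cH-]1[cH]4[cH]3[cH]62)[NH:3]CC[N:5]5S(C)(=O)=[O:7]`. The lactam ring also holds a methyl group, a ring ketone and the nitrogen that bears H6. Behind the geometries and energies stands OrbMol v2, a neural network potential. Now turn to the metal. What sits on Ir1? The ligands on Ir1 at the start include cyclopentadienyl and a mesylated ethylenediamine. On that diamine, N3 bears H3 and N5 bears the sulfur that holds O7, while H1 is bonded directly to Ir1. The whole is neutral, as the charges drawn on the metal and on its ring cancel. What kind of step is this? What happens here is a transfer of two hydrogens, one from iridium and one from nitrogen, to a carbonyl group. Your partner holds several carbonyl groups, and which atoms take part? As drawn, C2-H1 and O9-H3 form while Ir1-H1 and N3-H3 break. At the start and at the end the two drawn molecules lie together as one complex.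

The drawing leaves some matters open. How far has each hydrogen travelled at the transition state? Does the carbonyl stretch along the way? Does the contact from H6 to O7 survive the step? Keep your eye on the points of the walk: the reactant form, the transition state, the product form.

Take the departing atoms first. Ir1-H1 is 1.59 Å in the reactant form and 1.84 Å at the saddle point, and N3-H3 is 1.02 Å in the reactant form and 1.25 Å at the transition state. Now take the arriving side. C2-H1 is 1.29 Å in the transition state and 1.10 Å in the product form, and O9-H3 is 0.97 Å in the product form. At the saddle point the hydride lies nearer to carbon than to the metal but still bridges both, and the proton is on the move. No length is given for O9-H3 at the transition state, where the method is less sure. How straight does each hydrogen travel? At the saddle point the angle Ir1-H1-C2 comes to 146°, and the angle N3-H3-O9 is 161° at the saddle. What of the carbonyl? O9-C2 is 1.21 Å in the reactant form, 1.31 Å at the transition state and 1.41 Å in the product form. And the nitrogens on the metal? Ir1-N3 is 2.13 Å in the reactant form, 2.08 Å at the saddle point and 1.90 Å in the product form, and Ir1-N5 moves from 2.09 Å through 2.08 Å in the transition state to 2.05 Å. And the link from the lactam to the sulfonyl oxygen? The contact H6···O7 reads 2.0 Å at the saddle point, against 1.8 Å in the reactant form and 1.9 Å in the product form.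

Now for the energies. OrbMol v2 was fitted to ωB97M-V/def2-TZVPD; a small network taught at this level on like steps corrected its electronic energies. The electronic energies contain no zero-point energy, while a hydrogen moves in this step. Gas-phase electronic energy is meant, counted from the starting minimum. You must pay a 36.1 kcal/mol barrier to reach the transition state. The start is one located arrangement of the partners, in one conformer, which need not be the lowest. The second minimum sits 2.8 kcal/mol above the first, and from there you face a barrier that comes to 33.3 kcal/mol for the way back. Only this step of the cycle was computed.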